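`CC(C)OC[C@@:2]1([Cl:9])[N:8]=[N:6]1`

The bonds to be broken are C2-N8 and C2-N6, in the step `CC(C)OC[C@@:2]1([Cl:9])[N:8]=[N:6]1>>CC(C)OC[C:2][Cl:9].[N:8]#[N:6]`. As drawn, from left to right, this step is a loss of dinitrogen from a diazirine to a carbene. The left side is one molecule, `CC(C)OC[C:2]1([Cl:9])[N:8]=[N:6]1`, with a three-membered ring. C2, N8 and N6 are its ring atoms, and N8 and N6 are joined by a double bond. C2 is the ring's sole carbon; it also carries Cl9 and a methylene group, and that methylene group is tied through an ether oxygen to an isopropyl group. N8 and N6 carry nothing beyond their ring bonds. The right side is two molecules. One is the carbene `CC(C)OC[C:2][Cl:9]`, in which C2 has two neighbours, Cl9 and the methylene carbon. The other is dinitrogen, `[N:8]#[N:6]`, made of N8 and N6 alone, with N8-N6 drawn as a triple bond. As drawn, no bond joins two atoms that are unbonded on the left side. All energies are electronic energies in the gas phase; both levels are run on one set of geometries, from B3LYP-D3(BJ)/def2-SVP; reaction energies are differences between the separate, relaxed molecules of the two sides. From M06-2X/def2-TZVP to ωB97M-V/def2-TZVP this step's reaction energy goes from 10.2 kcal/mol to 7.4 kcal/mol; the shift is -2.8 kcal/mol. For this class (107 counted steps), the median shift is -2.6 kcal/mol and eight of ten fall between -2.9 kcal/mol and -1.8 kcal/mol; among those counted, this step lies inside that span. For a further step in this class, its reaction energy at M06-2X/def2-TZVP less 2.6 kcal/mol stands for the one at ωB97M-V/def2-TZVP; the margin is 0.8 kcal/mol (how far the span above reaches from its median); what the margin covers is the shift's spread among the counted steps, not the error of either level. Worked on this step, 10.2 kcal/mol less 2.6 kcal/mol makes 7.6 kcal/mol; the value computed at ωB97M-V/def2-TZVP is 7.4 kcal/mol, 0.2 kcal/mol away, inside the margin.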